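The reactant `Nc1[cH:1][cH:3][nH:4]n1` is a five-membered ring of three carbons and two adjacent nitrogens. C1 carries the hydrogen H1 and sits between C3 and the ring carbon that bears the amino group. C3 carries one hydrogen of its own and is bonded to N4, the ring nitrogen that holds a hydrogen. With labels the step is written `Nc1n[nH:4][cH:3][cH:1]1>>NC1=[C+:1][CH2:3][NH:4][N-]1`.

Which bonds must change? C1-H1 breaks and C3-H1 forms. H1 moves from one carbon to its direct neighbour, so the reacting atoms C1, C3 and H1 make a ring of three atoms at the transition state. In the product `NC1=[C+:1][CH2:3][NH:4][N-]1` the carbon C3 holds two hydrogens, C1 is drawn with a positive charge, and the ring nitrogen next to the amino-bearing carbon is drawn with a negative charge.

What would one expect from these structures alone? The forecaster reasoned that the delocalized ring would be interrupted by the saturated C3 and that charges would be separated, so that the product should lie high above the reactant. It reasoned that the bridged arrangement of a hydrogen shared between two adjacent carbons should be costly in itself. The forecaster thought that the amino group and the anionic nitrogen could soften the charge separation, and it still expected a high barrier. The forecaster argued that the transition state should look like the product because the step would run against the energy. It expected H1 to be detached from C1 before the bond to C3 would be well formed. It pictured the motion as a single continuous stage, with no intermediate expected.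

Two conventions come ahead of the numbers. For the energies, the level is B3LYP-D3(BJ)/def2-SVP in the gas phase and the energies are given in electronic energy, unless something else is named; a barrier is counted from the minimum at the reactant end of the path. For the bonds, by bond order is meant the Wiberg bond order in the IAO basis.

Where does H1 stand near the reactant end of the path? The calculation finds that at 10% of the stretch of the path in which the bonds change the electronic energy at B3LYP-D3(BJ)/def2-SVP in the gas phase is 48.3 kcal/mol above the minimum at the reactant end of the path, with C3-H1 at 1.69 Å (bond order 0.07), C1-H1 at 1.15 Å (0.86).

The next thing to look at is the top of the path and the position of H1 between the two carbons there. The calculation finds that at 73% of that stretch the energy is 80.0 kcal/mol, with C3-H1 at 1.16 Å (bond order 0.72), C1-H1 at 1.65 Å (0.18).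

How high is the top? The calculation gives a barrier of 80.0 kcal/mol in electronic energy above the minimum at the reactant end of the path at B3LYP-D3(BJ)/def2-SVP in the gas phase. On the same geometries the second method gives a barrier of 78.2 kcal/mol in electronic energy above the minimum at the reactant end of the path at ωB97M-V/def2-TZVP//B3LYP-D3(BJ)/def2-SVP in the gas phase. Against the path's own value, the blind forecast of 72.0 kcal/mol for the barrier in electronic energy above the minimum at the reactant end of the path at B3LYP-D3(BJ)/def2-SVP in the gas phase came out 8.0 kcal/mol too low.

Where along the path does the transition state lie? According to the calculation, the transition state comes at 70% of the stretch of the path in which the bonds change. On its position, the blind forecast that the transition state would be late holds: judged by how far the bond changes have come, the transition state is late.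

Does the path have any pause on the way? On its shape, the forecast that the path would run in one stage holds: the path has a single stage.

Do the two bonds to H1 change one after the other? The calculation finds that C1-H1 is half changed at 45% of the stretch of the path in which the bonds change, and that C3-H1 is half changed at 48% of that stretch. At the top, C1-H1 and C3-H1 are about equally far along at the transition state. On the sequence, the blind forecast that C1-H1 would change before C3-H1 along the path stays open: the calculation does not settle it.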